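Which groups sit at the reacting atoms in `C[O:7][CH3:6].N[CH:9]=[CH2:8]>>C[O:7][CH:9](N)[CH2:8][CH3:6]`? The left side holds two molecules. One is dimethyl ether, whose oxygen O7 carries two methyl groups; C6 is the carbon of one of these methyl groups and bears three hydrogens. The other is ethenamine, where an amino group and one hydrogen sit on C9, and a double bond joins C9 to C8, a methylene end with two hydrogens.

A carbon-carbon bond forms, a carbon-oxygen bond forms, a carbon-oxygen bond breaks and a carbon-carbon double bond becomes a single bond: this pattern the step shares with the other members of its class, steps that start from two molecules, all from a public data set, all recomputed at one level. The sorting looks at the changing bonds and at which of them share an atom, at nothing beyond in the molecules; the members hold up to 10 non-hydrogen atoms.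

Which bonds change, and between which atoms? On the ether side, C6-O7 breaks. The methyl carbon C6 is bonded to the methylene end in the product: C6-C8 forms. The oxygen O7 is bonded to the carbon that bears the amino group: O7-C9 forms. Between the two carbons of the alkene, C9-C8 drops to a single bond.

What shape do these atoms take at the saddle point? There C6, O7, C9 and C8 form a ring of four atoms.

What is new in the product, `[CH3:6][CH2:8][CH:9](N)[O:7]C`? C9 now bears a methoxy group beside its amino group and its hydrogen. C8 now carries the methyl carbon C6, and these two carbons make up an ethyl group on C9.

The two barriers told here count from the separated molecules; in this class two molecules meet at the saddle point; all at B3LYP-D3(BJ)/def2-SVP, geometries and harmonic frequencies too, as ideal gases at 298.15 K and 1 atm each. A Gibbs free energy of activation adds to the electronic barrier the changes in zero-point energy, thermal enthalpy and, times minus the temperature, entropy. In electronic energy the barrier is 74.9 kcal/mol, in free energy 84.5 kcal/mol: this step's correction comes to +9.6 kcal/mol. +11.1 kcal/mol is the entropy term by itself: where two molecules moved and turned freely, one unit does so at the saddle point, and the rest has become vibration.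

In the 170 steps counted for this class the median correction is +12.6 kcal/mol, four in five from +9.8 kcal/mol to +14.2 kcal/mol; this step's correction lies under that range. The rule to carry over: electronic barrier plus 12.6 kcal/mol gives the barrier in free energy, within 2.8 kcal/mol for at least four in five counted steps. For this step the sum is 87.5 kcal/mol, the computed barrier 84.5 kcal/mol: a gap of 3.0 kcal/mol, outside the margin. With the geometries unchanged, a better level, ωB97M-V/def2-TZVP, gives this step an electronic barrier of 82.1 kcal/mol.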